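`C#Cc1c[nH][n:4][cH:2]1`

Two bonds change in this reaction: N4-H2 forms and C2-H2 breaks. Which other reactions change the same two bonds, and how much does their record say about this one before its own saddle point is located?

The case is read from the drawings. The reactant `C#Cc1cn[nH]c1`, with labels `C#Cc1c[nH][n:4][cH:2]1`, is a five-membered ring of three carbon and two nitrogen atoms that carries an ethynyl group on the carbon next to C2. One ring nitrogen already bears a hydrogen. The other, N4, bears none and is bonded directly to C2, which holds H2. In the product `C#Cc1[cH+][nH][nH:4][c-:2]1` the former H2 stands on N4, both ring nitrogens now bear a hydrogen, C2 is drawn with a formal negative charge, and the other ring carbon that keeps its hydrogen is drawn with a formal positive charge. The whole event is written `C#Cc1c[nH][n:4][cH:2]1>>C#Cc1[cH+][nH][nH:4][c-:2]1`. C2 and N4 are neighbours, so the reacting atoms C2, H2 and N4 form a ring of three atoms at the transition state.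

How high is the climb for such a shift between adjacent atoms? For what comes next, the level is ωB97M-V/def2-TZVP//B3LYP-D3(BJ)/def2-SVP in the gas phase and the energies are given in electronic energy, unless something else is named; a barrier is counted from the minimum at the reactant end of the path. For this reaction the located path yields a barrier of 81.0 kcal/mol in electronic energy above the minimum at the reactant end of the path at ωB97M-V/def2-TZVP//B3LYP-D3(BJ)/def2-SVP in the gas phase. The product end of the path is reached with a reaction energy of 49.4 kcal/mol in electronic energy between the minima at the two ends of the path at ωB97M-V/def2-TZVP//B3LYP-D3(BJ)/def2-SVP in the gas phase.

What could have been said beforehand from related reactions alone? The members of the class share this much: N4-H2 forms, and C2-H2 breaks, from one reactant molecule, in the data set of Grambow, Pattanaik and Green, computed anew at B3LYP-D3(BJ)/def2-SVP. Nothing else is shared by rule. The numbers of the class are counted over 52 of the reactions of this class from the data set of Grambow, Pattanaik and Green that we have computed anew, drawn by lot, each with a path of our own that joins its two ends. Over this sample the calculations give a median barrier of the class of 75.6 kcal/mol in electronic energy above the minimum at the reactant end of the path. The spread around that anchor is marked by a 10th-percentile barrier of the class of 64.9 kcal/mol and a 90th-percentile barrier of the class of 88.3 kcal/mol. The median is a statistic of the sample and is not the barrier of the present reaction. A forecast built from the sample is likewise a different thing from a calculation of the present reaction. How near did that forecast come? In the event, the class card's estimate of 75.3 kcal/mol for the barrier in electronic energy above the minimum at the reactant end of the path at ωB97M-V/def2-TZVP//B3LYP-D3(BJ)/def2-SVP in the gas phase, made without this reaction, came out 5.7 kcal/mol too low. How reliable is the procedure across the sample itself? The test of the card against its own entries returns a mean absolute error of 8.9 kcal/mol for the card's own estimate of the barrier in electronic energy (the median of the other members), each member left out in turn, and for 10% of the members the left-out estimate lies within two kcal/mol of the calculated barrier.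

The geometry of the saddle point can be asked about in the same manner. The sample shows a 90th-percentile N4-H2 length of 1.25 Å at the transition states of the class and a 10th-percentile C2-H2 length of 1.35 Å. The optimised saddle point of this reaction has 1.19 Å for N4-H2 and 1.37 Å for C2-H2 at the transition state. For the forming bond, the class card's estimate of 1.18 Å for N4-H2 at the transition state, made without this reaction, came out 0.01 Å too short. For the breaking bond, the class card's estimate of 1.39 Å for C2-H2 at the transition state, made without this reaction, came out 0.02 Å too long. How far has either bond changed at that point? Here the bond orders are of Wiberg's kind, in the IAO basis, at B3LYP-D3(BJ)/def2-SVP. By this measure C2-H2 and N4-H2 are about equally far along at the transition state, and the transition state is central.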